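The forecaster got the structures of this step, the bonds that change, the level and the medium, and saw no number from the calculation. The step as drawn is `Br[C:8]([CH:7]=[CH2:2])=[CH2:9].FC[CH:3]=[O:4]>>FC[C@@H:3]1[CH2:9][C:8](Br)=[CH:7][CH2:2][O:4]1`. As drawn, from left to right, this step is a hetero-Diels-Alder reaction of a diene with a heterodienophile. Partner A is `[CH2:2]=[CH:7][C:8](=[CH2:9])Br`, which bears C2, C7, C8 and C9, and partner B is `[O:4]=[CH:3]CF`, which bears C3 and O4.

Read the drawing the way a synthetic chemist reads a scheme. C8 carries the bromine, and C3 is the aldehyde carbon, with a fluoromethyl group on it. C2 and C9 are the two open ends of the carbon chain. Two bonds form: C9-C3 joins the chain to the aldehyde carbon, and C2-O4 joins the other end to the aldehyde oxygen. C8-C7 rises to a double bond. C9-C8 drops to a single bond, C7-C2 drops to a single bond, and C3-O4 drops to a single bond as well. What comes out is a six-membered ring holding one oxygen, with the bromine still on C8. The drawing shows none of the heights or distances, so those had to be reasoned out.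

The forecaster reasoned that the fluorine should pull electron density away and lower the empty orbital of the carbonyl. It reasoned that this should help the addition. The forecaster judged that an aldehyde with no conjugating acceptor would still hold the barrier up. The forecaster assumed that electrons would flow from the diene toward the carbonyl, with the larger acceptor coefficient on C3. The forecaster expected an uneven geometry, with C9-C3 short and C2-O4 considerably longer. The forecaster pictured a central transition state, with one bond well formed and the other just starting.

Now for the height of the climb. What follows is electronic energy at ωB97X-D/def2-SVP on geometries from B3LYP-D3(BJ)/def2-SVP in the gas phase, with each barrier counted from the separated molecules, wherever nothing else is named. Keeping the structures of the saddle point and of the minima on both sides as B3LYP-D3(BJ)/def2-SVP gave them, the barrier in electronic energy above the separated molecules in the gas phase is 15.1 kcal/mol at B3LYP-D3(BJ)/def2-SVP, 21.7 kcal/mol at B3LYP/6-31G(d), 17.0 kcal/mol at M06-2X/6-31G(d), 20.9 kcal/mol at M06-2X/def2-TZVP and 18.8 kcal/mol at ωB97X-D/def2-SVP. The blind forecast of 26.0 kcal/mol for the barrier in electronic energy above the separated molecules at ωB97X-D/def2-SVP//B3LYP-D3(BJ)/def2-SVP in the gas phase came out 7.2 kcal/mol too high.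

What does it cost to bend the two molecules into shape for the saddle point? The electronic distortion energy of partner A at B3LYP-D3(BJ)/def2-SVP in the gas phase, 24.6 kcal/mol, is larger than that of partner B, 13.2 kcal/mol. Against that bill stands an electronic interaction energy of -22.8 kcal/mol between the two distorted partners at the transition state at B3LYP-D3(BJ)/def2-SVP in the gas phase. Across the whole step, from the two molecules to the ring, the calculation gives a -36.8 kcal/mol reaction energy at ωB97X-D/def2-SVP//B3LYP-D3(BJ)/def2-SVP in the gas phase, in electronic energy, between the separate, relaxed molecules of the two sides.

Next, the path itself: the path has a single stage.

Take the carbon-carbon contact at the saddle point. The optimised structure has a C9-C3 distance of 2.03 Å at the transition state. The forecast of 2.05 Å for C9-C3 came out 0.02 Å too long, which counts as a hit. In the finished ring the same pair of atoms sits at a C9-C3 distance of 1.53 Å at the product end of the path.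

Then the carbon-oxygen contact, where the saddle point has a C2-O4 distance of 2.07 Å at the transition state. The forecast of 2.50 Å for C2-O4 came out 0.43 Å too long. The finished ring holds this pair at a C2-O4 distance of 1.41 Å at the product end of the path.

How far have the bonds come? Bond orders are Wiberg bond orders in the IAO basis and charges are IAO charges, at B3LYP-D3(BJ)/def2-SVP. The bond order of C9-C3 at the transition state, 0.46, is larger than that of C2-O4, 0.33. C9-C3 has made 47% of its change in bond order at the transition state, and C2-O4 has made 33% of its change in bond order. The two forming bonds have made 40% of their change in bond order on average. The two forming bonds also come with a synchronicity of 0.83 at the transition state. Along the old chain the computed structure has C8-C7 with a bond order of 1.37 at the transition state, C9-C8 with a bond order of 1.40 and C7-C2 with a bond order of 1.51. The old carbonyl stands at C3-O4 with a bond order of 1.45.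

On where the saddle point sits along the path: the blind forecast that the transition state would be central holds: the saddle point is central.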